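What can be read off the drawing before anything is computed? The step as drawn is `C[C:6](=[CH2:2])[C-:3](c1ccc([N+](=O)[O-])cc1)[N+:1](C)=[CH2:4]>>C[C:6]1=[C:3](c2ccc([N+](=O)[O-])cc2)[N:1](C)[CH2:4][CH2:2]1`. C3 carries the formal negative charge and a phenyl ring with a nitro group in the para position. On one side of C3 stands N1, which carries a methyl group, the formal positive charge and a double bond to the methylene end C4. On the other side stands C6, which carries a methyl group and a double bond to the methylene end C2. The new bond C4-C2 forms between those two methylene ends. C3-C6 rises to a double bond, while N1-C4 and C6-C2 each drop to a single bond. The product holds a five-membered ring.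

As drawn, from left to right, this step is a 1,5-electrocyclisation of a C-vinyl azomethine ylide.

How high is the barrier of this step? And which of several possible figures deserves that name: what kind of energy is meant, and counted from where? Before any figure, the terms of the count have to be fixed: the level is ωB97M-V/def2-TZVP//B3LYP-D3(BJ)/def2-SVP in the gas phase, the energies are given in electronic energy and a barrier is counted from the reactant at its lowest located minimum, unless something else is named. On those terms, the climb to the saddle point comes out as a barrier of 11.4 kcal/mol at ωB97M-V/def2-TZVP//B3LYP-D3(BJ)/def2-SVP in the gas phase, in electronic energy, above the reactant at its lowest located minimum.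

That figure leaves out the vibrations, so what happens once the zero-point energy enters? The calculation gives a barrier of 11.4 kcal/mol at ωB97M-V/def2-TZVP//B3LYP-D3(BJ)/def2-SVP in the gas phase, in electronic energy with zero-point energy, above the reactant at its lowest located minimum.

The next quantity to pin down is the enthalpy of activation. The enthalpy of activation is the difference in enthalpy between the saddle point and the reactant, each taken as its electronic energy with zero-point and thermal energy and the pressure-volume term. For this step, the climb stands at a barrier of 10.9 kcal/mol at ωB97M-V/def2-TZVP//B3LYP-D3(BJ)/def2-SVP in the gas phase, in enthalpy, above the reactant at its lowest located minimum.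

What does the free energy say? The harmonic treatment yields a barrier of 11.6 kcal/mol at ωB97M-V/def2-TZVP//B3LYP-D3(BJ)/def2-SVP in the gas phase, in free energy (harmonic, 1 atm), above the reactant at its lowest located minimum. How much hangs on the treatment of the low modes? The corresponding figure is a barrier of 11.7 kcal/mol at ωB97M-V/def2-TZVP//B3LYP-D3(BJ)/def2-SVP in the gas phase, in free energy (low modes after Grimme, 1 atm), above the reactant at its lowest located minimum.

What if the standard state changes as well? The harmonic treatment now stands at a barrier of 11.6 kcal/mol at ωB97M-V/def2-TZVP//B3LYP-D3(BJ)/def2-SVP in the gas phase, in free energy (harmonic, 1 M), above the reactant at its lowest located minimum. With the low modes treated as before, the figure is a barrier of 11.7 kcal/mol at ωB97M-V/def2-TZVP//B3LYP-D3(BJ)/def2-SVP in the gas phase, in free energy (low modes after Grimme, 1 M), above the reactant at its lowest located minimum.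

One question remains: from where else can the climb be counted? A second count comes out as a barrier of 8.6 kcal/mol at ωB97M-V/def2-TZVP//B3LYP-D3(BJ)/def2-SVP in the gas phase, in electronic energy, above the minimum at the reactant end of the path.

Where does the step lead?

The step has a reaction energy of -52.2 kcal/mol at ωB97M-V/def2-TZVP//B3LYP-D3(BJ)/def2-SVP in the gas phase, in electronic energy, between the minima at the two ends of the path.

It also shows a reaction energy of -44.2 kcal/mol at B3LYP-D3(BJ)/def2-SVP in the gas phase, in electronic energy, between the minima at the two ends of the path.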